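`N#Cc1ccc(/[N:3]=[CH:2]/[O:6][c:1]2ccccc2)cc1>>N#Cc1ccc([N:3]([CH:2]=[O:6])[c:1]2ccccc2)cc1`

`COc1cccc(/[N:3]=[CH:2]/[O:6][c:1]2ccccc2)c1>>COc1cccc([N:3]([CH:2]=[O:6])[c:1]2ccccc2)c1`

The two reactions drawn here belong to one class: read from left to right, each is a Chapman rearrangement.

One change separates the two drawings: the aryl ring on N3 carries a cyano group in the 4-cyanophenyl member and a methoxy group in the 3-methoxyphenyl member. Everything else is identical. Each reactant is an aryl imidate. Carbon C2 bears one hydrogen, a double bond to N3 and a single bond to O6, and O6 is bonded to C1, a ring carbon of a plain phenyl group.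

Same bond changes in both reactions: the phenyl group migrates from oxygen to nitrogen. The C1-N3 bond forms and the C1-O6 bond breaks. O6-C2 rises to a double bond, and C2-N3 drops to a single bond.

The varied ring is bonded directly to N3, an atom that gains a bond, but the substituent itself is further off, out on that ring. In the 4-cyanophenyl member the cyano group stands para to the ring carbon bonded to N3; in the 3-methoxyphenyl member the methoxy group stands meta to it. The bond from N3 to this ring is drawn unchanged.

Products: each is a formamide. N3 ends up with three groups: the formyl carbon C2, the phenyl ring through C1, and the substituted ring, 4-cyanophenyl or 3-methoxyphenyl according to the member.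

One set of geometries, from B3LYP-D3(BJ)/def2-SVP, serves both levels; gaps of 1.0 kcal/mol or less are left uncalled; for either member a barrier is the height above the reactant at its lowest located minimum; all barriers here are electronic energies in the gas phase.

For the 4-cyanophenyl member the barrier at B3LYP-D3(BJ)/def2-SVP is 45.0 kcal/mol, for the 3-methoxyphenyl member it is 44.1 kcal/mol: 0.9 kcal/mol apart, and so too close to call.

At ωB97M-V/def2-TZVP the calculation gives 46.9 kcal/mol for the 4-cyanophenyl member and 44.4 kcal/mol for the 3-methoxyphenyl member; the 3-methoxyphenyl member's is the lower by 2.5 kcal/mol.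

The change from B3LYP-D3(BJ)/def2-SVP to ωB97M-V/def2-TZVP moves the 4-cyanophenyl member's barrier by +1.9 kcal/mol and the 3-methoxyphenyl member's by +0.3 kcal/mol; the gap between the two, counted as the 3-methoxyphenyl member's barrier less the 4-cyanophenyl member's, changes from -0.9 kcal/mol to -2.5 kcal/mol, by 1.6 kcal/mol.

With 178 pairs of 132 reactions of this class counted, the sizes of the moves have these medians: 0.5 kcal/mol for a barrier, 0.5 kcal/mol for a gap; for eight of ten gaps the move is 1.0 kcal/mol or less; the order that is called at B3LYP-D3(BJ)/def2-SVP, in 99 pairs, stands at ωB97M-V/def2-TZVP in 79, is turned round in none and is too close to call in 20; the count takes in this pair too.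

Where a further pair of the class comes in, the gap at B3LYP-D3(BJ)/def2-SVP carries over to ωB97M-V/def2-TZVP as it is, within 1.0 kcal/mol in eight cases of ten; a barrier by itself moves by 0.5 kcal/mol in the median, no further than a gap (0.5 kcal/mol); these numbers leave aside how near either level comes to the truth.

This pair's gap moves by 1.6 kcal/mol, beyond the allowance of 1.0 kcal/mol; at B3LYP-D3(BJ)/def2-SVP the two are too close to call; at ωB97M-V/def2-TZVP the 3-methoxyphenyl member has the lower barrier.

How often such an estimate holds was counted on some computed cases of the class; for further cases it may hold less often.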